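Look at `c1[c:3]([Cl:6])c(N)c2nsnc2c1C(=O)N[C@H]1CCN2C[C@H]1CCC2.c1ccc[n-:7]1>>N12C[C@H]([C@@H](NC(c3c4nsnc4c(N)[c:3](-[n:7]4cccc4)c3)=O)CC2)CCC1.[Cl-:6]` and name the bonds: C3-N7 has to form and C3-Cl6 has to break. What happens here is an attack by an anionic nucleophile on an aromatic carbon that carries a halogen. On the left, C3 is a ring carbon that carries Cl6, and one of its ring neighbours carries the amino group. The pyrrolide is a five-membered ring. Its nitrogen, N7, carries the formal negative charge. On the right, N7 is bonded to C3, and Cl6 stands alone as chloride with the charge on it. The amide arm with its bicyclic amine is the same on both sides.

Now, how high is the barrier of this one saddle point? That question has several correct answers. Which kind of energy do you mean? And from which zero do you count: the two molecules apart, or the two partners sitting together as a pair? Hold those questions open and take one case to begin with.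

First, the convention: gas-phase electronic energy is meant, counted from the separated molecules, where nothing else is named. Both geometries and energies were obtained with OrbMol v2 (a neural network potential). For this saddle point you get a 5.5 kcal/mol barrier in electronic energy above the separate molecules. The barrier belongs to one starting conformer.

What happens when you leave the bare electronic energy? Low modes after Grimme means that each vibration's entropy lies between that of a harmonic oscillator and that of a free rotor, closer to the rotor the softer the vibration, while zero-point energy and enthalpy stay harmonic. In free energy (low modes treated after Grimme, 1 atm and 298 K), the barrier counted from the separate molecules stands 13.3 kcal/mol higher than in electronic energy. That places this step at an 18.8 kcal/mol barrier in free energy above the isolated molecules.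

Now the other question, the zero. The pair of partners is a minimum of its own. Where does the same saddle point stand seen from there? In electronic energy you read a 32.2 kcal/mol barrier in electronic energy above the complex of both partners. The electronic barrier is 26.7 kcal/mol higher from the two partners' complex than from the separate molecules. In free energy, you read a 32.0 kcal/mol barrier in free energy above the complex of both partners.

Where does the step lead? It shows a reaction energy that comes to -24.5 kcal/mol in electronic energy between the minima at either end, the products lying together as one complex (a count from the complex of the reactants, not from the isolated molecules). The potential was built to copy ωB97M-V in def2-TZVPD. To agree with DFT on similar steps, the energy of the saddle point was lowered by three tenths of a kcal/mol.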